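On the azide `C[Si](C)(C)[N:6]=[N+:7]=[N-:9]`, a trimethylsilyl group sits directly on N6, while N7 and N9 carry no substituent. On the alkyne `[CH:5]#[C:8]c1ccco1`, a furan ring sits on C8, and C5 carries only hydrogen. Drawn in full, the reaction is `C[Si](C)(C)[N:6]=[N+:7]=[N-:9].c1coc([C:8]#[CH:5])c1>>C[Si](C)(C)[n:6]1[n:7][n:9][c:8](-c2ccco2)[cH:5]1`. The step drawn here, read from left to right, is a 1,3-dipolar cycloaddition of an azide to an alkyne. Two bonds form, N6-C5 and N9-C8. The product `C[Si](C)(C)[n:6]1[cH:5][c:8](-c2ccco2)[n:9][n:7]1` is a triazole with the silyl group on N6 and the furan ring on C8. How high is the barrier, and what is the reaction energy?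

The forecaster reasoned that neither partner carried a charged or strongly polarizing group. The forecaster judged that such an unactivated alkyne would need substantial heating. The forecaster expected the furan conjugation and the silyl donation to help the barrier only slightly. The forecaster reasoned that trading two pi bonds for two sigma bonds and forming the triazole ring would release energy. The forecaster expected the silyl group to temper that release slightly.

For what follows, energies are given in electronic energy at ωB97M-V/def2-TZVP//B3LYP-D3(BJ)/def2-SVP in the gas phase and a barrier is counted from the separated molecules, unless something else is named. The calculation gives a 20.3 kcal/mol barrier at ωB97M-V/def2-TZVP//B3LYP-D3(BJ)/def2-SVP in the gas phase, in electronic energy, above the separated molecules. The blind forecast of 24.0 kcal/mol for the barrier in electronic energy above the separated molecules at ωB97M-V/def2-TZVP//B3LYP-D3(BJ)/def2-SVP in the gas phase proved 3.7 kcal/mol too high.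

The kinds of energy can now be taken in turn. Zero-point energy enters first, and the calculation arrives at a 20.9 kcal/mol barrier at ωB97M-V/def2-TZVP//B3LYP-D3(BJ)/def2-SVP in the gas phase, in electronic energy with zero-point energy, above the separated molecules. Enthalpy brings a 20.7 kcal/mol barrier at ωB97M-V/def2-TZVP//B3LYP-D3(BJ)/def2-SVP in the gas phase, in enthalpy, above the separated molecules. The harmonic treatment of free energy yields a 32.9 kcal/mol barrier at ωB97M-V/def2-TZVP//B3LYP-D3(BJ)/def2-SVP in the gas phase, in free energy (harmonic, 1 atm), above the separated molecules. Treating the low modes after Grimme yields a 34.3 kcal/mol barrier at ωB97M-V/def2-TZVP//B3LYP-D3(BJ)/def2-SVP in the gas phase, in free energy (low modes after Grimme, 1 atm), above the separated molecules. The standard state of a free energy for dissolved molecules is the reference concentration to which every dissolved species is referred. On the molar standard state, the two treatments yield a 31.0 kcal/mol barrier at ωB97M-V/def2-TZVP//B3LYP-D3(BJ)/def2-SVP in the gas phase, in free energy (harmonic, 1 M), above the separated molecules and a 32.4 kcal/mol barrier at ωB97M-V/def2-TZVP//B3LYP-D3(BJ)/def2-SVP in the gas phase, in free energy (low modes after Grimme, 1 M), above the separated molecules.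

The level of theory is the next thing to vary. Level after level on the same structures (the saddle point and the minima on both sides, from B3LYP-D3(BJ)/def2-SVP), the barrier in electronic energy above the separated molecules in the gas phase reads 15.0 kcal/mol at B3LYP-D3(BJ)/def2-SVP, 18.3 kcal/mol at M06-2X/6-31G(d), 14.8 kcal/mol at PBE0-D3(BJ)/def2-SVP, 19.0 kcal/mol at ωB97X-D/def2-SVP and 20.3 kcal/mol at ωB97M-V/def2-TZVP. Each of the other levels can also be set against the level of the geometry. Going from B3LYP-D3(BJ)/def2-SVP to M06-2X/6-31G(d)//B3LYP-D3(BJ)/def2-SVP, in electronic energy in the gas phase, raises the barrier, counted from the separated molecules, by 3.3 kcal/mol. Going from B3LYP-D3(BJ)/def2-SVP to ωB97X-D/def2-SVP//B3LYP-D3(BJ)/def2-SVP, in electronic energy in the gas phase, raises the barrier, counted from the separated molecules, by 4.0 kcal/mol. Going from B3LYP-D3(BJ)/def2-SVP to PBE0-D3(BJ)/def2-SVP//B3LYP-D3(BJ)/def2-SVP, in electronic energy in the gas phase, moves the barrier, counted from the separated molecules, by 0.2 kcal/mol: the two values count as about the same.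

Two continuum models of acetonitrile come next. At B3LYP-D3(BJ)/def2-SVP, in electronic energy, a conductor-like polarizable continuum model of acetonitrile in place of the gas phase raises the barrier, counted from the separated molecules, by 1.5 kcal/mol, and at B3LYP-D3(BJ)/def2-SVP, in electronic energy, the SMD (solvation model based on density) continuum model of acetonitrile in place of the gas phase moves the barrier, counted from the separated molecules, by 0.1 kcal/mol: the two values count as about the same. The corresponding models of toluene complete the comparison. At B3LYP-D3(BJ)/def2-SVP, in electronic energy, a conductor-like polarizable continuum model of toluene in place of the gas phase moves the barrier, counted from the separated molecules, by 0.9 kcal/mol: the two values count as about the same, and at B3LYP-D3(BJ)/def2-SVP, in electronic energy, the SMD (solvation model based on density) continuum model of toluene in place of the gas phase moves the barrier, counted from the separated molecules, by 0.4 kcal/mol: the two values count as about the same.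

The path ends at the product. The calculation finds a reaction energy of -64.6 kcal/mol at ωB97M-V/def2-TZVP//B3LYP-D3(BJ)/def2-SVP in the gas phase, in electronic energy, between the minima at the two ends of the path. The same minima show a reaction energy of -61.5 kcal/mol at B3LYP-D3(BJ)/def2-SVP in the gas phase, in electronic energy, between the minima at the two ends of the path. The separated molecules give a reaction energy of -69.6 kcal/mol at ωB97M-V/def2-TZVP//B3LYP-D3(BJ)/def2-SVP in the gas phase, in electronic energy, between the separate, relaxed molecules of the two sides. The blind forecast of -58.0 kcal/mol for the reaction energy in electronic energy between the separate, relaxed molecules of the two sides at ωB97M-V/def2-TZVP//B3LYP-D3(BJ)/def2-SVP in the gas phase proved 11.6 kcal/mol too high.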